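We begin at the reactant end of the path, and the reaction goes on the board as drawn: `O[CH-:4][NH+:8]=[C:5]1CC1.C[CH3:9]>>C[CH2:9][CH:4](O)[NH:8][CH:5]1CC1`. Let us read the left side. The partner `O[CH-:4][NH+:8]=[C:5]1CC1` holds a three-membered ring. One ring carbon, C5, carries a double bond to N8, and N8 bears a formal positive charge. N8 is also joined to C4, which bears the hydroxyl group and a formal negative charge. The second partner, `C[CH3:9]`, is ethane, and we have marked one of its carbons as C9 and will call one of the hydrogens on that carbon H9.

Now the right side, `C[CH2:9][CH:4](O)[NH:8][CH:5]1CC1`. C9 is bonded to C4, so the ethyl group is attached to the carbon with the hydroxyl group. The former H9 is attached to C5, which is still a ring carbon. Neither C4 nor N8 carries a formal charge any more. Comparing the two sides, C4-C9 forms, C5-H9 forms, and C9-H9 breaks: two bonds form and one breaks. One hydrogen passes from one carbon to another, and a new carbon-carbon bond links the two fragments.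

Three things are open at this board. Where along the path does the transition state lie? How high is the barrier? And do the bonds change together or one after the other?

We need a convention for the numbers. Energies are given in electronic energy at B3LYP-D3(BJ)/def2-SVP in the gas phase, unless something else is named, and a barrier is counted from the complex of the two partners. Bond orders are Wiberg bond orders in the IAO basis and charges are IAO charges.

We stop at a place on the climb and look at three distances: H9 to C9, H9 to C5 and C4 to C9, each with its bond order. 25% into the stretch of the path in which the bonds change, the electronic energy at B3LYP-D3(BJ)/def2-SVP in the gas phase stands at 19.2 kcal/mol above the complex of the two partners; C4-C9 is 2.59 Å long (bond order 0.10), C5-H9 is 1.66 Å long (0.18), C9-H9 is 1.14 Å long (0.77).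

Next we look for the top of the profile. The transition state comes at 34% of the stretch of the path in which the bonds change, and judged by how far the bond changes have come, the transition state is central. Our second question asks for the height of that saddle point. The reacting pair has to pass a barrier in electronic energy above the complex of the two partners at B3LYP-D3(BJ)/def2-SVP in the gas phase that comes to 24.1 kcal/mol. Beside it we set a barrier in electronic energy above the complex of the two partners at ωB97M-V/def2-TZVP//B3LYP-D3(BJ)/def2-SVP in the gas phase that comes to 24.5 kcal/mol.

Now the bonds, and how they share out the path. Over its whole length, the path runs in one stage. For H9, C5-H9 reaches half of its change at 34% of the stretch of the path in which the bonds change, and C9-H9 reaches half of its change at 34% of that stretch. C5-H9 and C9-H9 are about equally far along at the transition state. The other new bond joins the two fragments: C4-C9 reaches half of its change at 45% of the stretch of the path in which the bonds change.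

We go on past the saddle point to one more place on the path, and we look at the same three distances. 95% into the stretch of the path in which the bonds change, the electronic energy at B3LYP-D3(BJ)/def2-SVP in the gas phase stands at 25.1 kcal/mol below the complex of the two partners; C4-C9 is 1.95 Å long (bond order 0.83), C5-H9 is 1.09 Å long (0.92), C9-H9 is 2.21 Å long (0.01). The point at 95% of that stretch is not the path's end: its energy stands 34.7 kcal/mol above the minimum at the product end of the path. The calculation gives a reaction energy of -59.8 kcal/mol in electronic energy between the minima at the two ends of the path at B3LYP-D3(BJ)/def2-SVP in the gas phase. For steps of this kind the more reliable ωB97M-V/def2-TZVP puts the reaction energy about 7 kcal/mol lower than B3LYP-D3(BJ)/def2-SVP does, which would make it about -67 kcal/mol for this step.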